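The starting molecule `CCOC(=O)[C:7]([O:1][CH2:8][CH:9]=[CH2:6])=[CH2:4]` carries three groups on C7: the ethyl ester group, the ether oxygen O1 and, through a double bond, the methylene end C4. On the other side of O1 stands the allyl chain: C8 is a methylene group bonded to O1, C9 bears one hydrogen, and C6 is a methylene end joined to C9 by a double bond. C4, C6, C8 and C9 carry hydrogens alone, so the ester group on C7 is the one substituent next to the reacting atoms. The reaction as drawn is `CCOC(=O)[C:7]([O:1][CH2:8][CH:9]=[CH2:6])=[CH2:4]>>CCOC(=O)[C:7](=[O:1])[CH2:4][CH2:6][CH:9]=[CH2:8]`. It asks for one new bond and one lost bond: C4-C6 forms and O1-C8 breaks. The drawn double bonds shift with them: C7-O1 rises to a double bond, C4-C7 drops to a single bond, C8-C9 rises to a double bond and C9-C6 drops to a single bond. The product `[CH2:8]=[CH:9][CH2:6][CH2:4][C:7](=[O:1])C(=O)OCC` has a ketone carbonyl at C7 beside the ester group and a terminal double bond between C9 and C8.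

The reacting atoms O1, C7, C4, C6, C9 and C8 form a ring of six atoms, and the ester group stands outside that ring. Both paths make and break the same bonds, and they go by two names: chair and boat. At the chair saddle point the six atoms lie roughly as in the chair form of cyclohexane, and at the boat saddle point roughly as in its boat form.

What would the shape of the ring change? The forecaster reasoned that the two halves of the ring would be staggered in the chair. The forecaster reasoned that the boat would force them to eclipse. The forecaster argued that the lobes on C7 and C9 would then come close and repel. The forecaster mistakenly thought that the hydrogens on C4 and C8 would interfere in the boat as well, but these carbons lie diagonally across the ring, and the hydrogens that eclipse are those on C4 and C6. The forecaster judged that no substituent on the chain would favour the boat. The forecaster assumed that the ester group would lower both barriers about equally and would leave their order alone. The forecaster expected that the chair path would have the lower barrier and that a clear gap would separate the two paths.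

Energies are given in electronic energy at ωB97M-V/def2-TZVP//B3LYP-D3(BJ)/def2-SVP in the gas phase, unless something else is named, and a barrier is counted from the reactant at its lowest located minimum. For the order of the two barriers, the blind forecast that the chair path would have the lower barrier holds: the barrier in electronic energy above the reactant at its lowest located minimum at ωB97M-V/def2-TZVP//B3LYP-D3(BJ)/def2-SVP in the gas phase on the boat path, 35.4 kcal/mol, is higher than that on the chair path, 29.7 kcal/mol. The blind forecast of 5.0 kcal/mol for the gap by which the chair path would lie below the other, both barriers taken in electronic energy above the reactant at its lowest located minimum at ωB97M-V/def2-TZVP//B3LYP-D3(BJ)/def2-SVP in the gas phase, came out 0.7 kcal/mol too small, which counts as a hit.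

Side by side, the barrier in electronic energy above the reactant at its lowest located minimum at ωB97M-V/def2-TZVP//B3LYP-D3(BJ)/def2-SVP in the gas phase of the boat path lies 5.7 kcal/mol above that of the chair path, and the chair path is favoured over the boat path, of the paths computed.

What happens at the far end of each path? Both paths run to the same product. The reaction energy in electronic energy between the separate, relaxed molecules of the two sides at ωB97M-V/def2-TZVP//B3LYP-D3(BJ)/def2-SVP in the gas phase on the chair path, -16.4 kcal/mol, and that on the boat path, -16.4 kcal/mol, are about the same.

How far have the bonds come at the two saddle points? The charges are IAO charges and the bond orders are of Wiberg's kind, in the IAO basis, at B3LYP-D3(BJ)/def2-SVP. The transition state is central in both paths. The two paths are about the same in the share of its change in bond order that C4-C6 has made, the charge on O1, the charge on C8 and the charge on C6, all at the transition state.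

Next comes the bond that breaks. On O1-C8, the share of its change in bond order that O1-C8 has made at the boat transition state, 59%, is larger than that at the chair transition state, 50%. At the boat transition state, C4-C6 is less advanced than O1-C8.

C4 is the methylene end of the drawn double bond to C7 and also a partner in the new bond C4-C6. At this atom, the charge on C4 at the chair transition state, -0.28 e, is more positive than that at the boat transition state, -0.31 e.

The geometries themselves come with their own pair of barriers, and the barrier in electronic energy above the reactant at its lowest located minimum at B3LYP-D3(BJ)/def2-SVP in the gas phase on the boat path, 30.0 kcal/mol, is higher than that on the chair path, 25.2 kcal/mol.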